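In `C=CC[N+:8](=[CH2:7])[O-:1].CO/[CH:9]=[CH:4]/C>>C=CC[N:8]1[CH2:7][C@H:9](OC)[C@@H:4](C)[O:1]1`, which bonds have to be made, which have to be broken, and how far does the barrier of this step depend on the level of calculation?

Two bonds have to be made: C7-C9 and O1-C4. As drawn, from left to right, this step is a 1,3-dipolar cycloaddition of a nitrone to an alkene. No bond is drawn as breaking outright. Instead, C7-N8 drops to a single bond, and C9-C4 drops to a single bond.

Now take the two molecules one at a time. The nitrone, `C=CC[N+:8](=[CH2:7])[O-:1]`, has a methylene end at C7, which is doubly bonded to N8. N8 carries a formal positive charge, and O1, joined to it by a single bond, carries a formal negative charge. The third substituent on N8 is an allyl group, whose carbon-carbon double bond bears no label and stands unchanged in the product.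

The alkene, `C/[CH:4]=[CH:9]/OC`, has two different ends. C9 bears a methoxy group and one hydrogen, and C4 bears a methyl group and one hydrogen. These two groups are drawn trans across the C9-C4 double bond.

The ends of the three-atom unit of the nitrone, C7 and O1, each meet one alkene carbon: C7 meets the methoxy-bearing C9, and O1 meets the methyl-bearing C4. At the saddle point the reacting atoms form a ring of five atoms, and the shape of the transition state is exo. Endo and exo go by the alkene's methyl group here, and not by its ether group.

The product, `C=CC[N:8]1[CH2:7][C@H:9](OC)[C@@H:4](C)[O:1]1`, holds a new five-membered ring of O1, N8, C7, C9 and C4. The formal charges are gone, N8 is a neutral ring nitrogen bearing the allyl group, and C9 and C4 are stereocentres bearing the methoxy and methyl groups.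

On geometries from B3LYP-D3(BJ)/def2-SVP throughout: electronic energies in the gas phase, with barriers from the separated molecules. Between B3LYP-D3(BJ)/def2-SVP and B3LYP-D3(BJ)/def2-TZVP this step's barrier moves by +5.2 kcal/mol: from 9.2 kcal/mol to 14.4 kcal/mol. The class's own record, 299 steps computed alike: a median move of +5.5 kcal/mol, eight of ten from +4.3 kcal/mol to +6.6 kcal/mol: this step lies inside that span. A next step of this class computed alike: its barrier at B3LYP-D3(BJ)/def2-SVP plus the class's median, give or take 1.2 kcal/mol, is what to expect at B3LYP-D3(BJ)/def2-TZVP: it held in eight of ten or more of these steps. Held against this step: the sum, 14.7 kcal/mol, lies 0.3 kcal/mol from the barrier at B3LYP-D3(BJ)/def2-TZVP, 14.4 kcal/mol: inside the allowance.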